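Take nothing on trust, and begin with the drawing: `C[n:2]1[n:3][c:5](-c2ccc(F)cc2)[o:6][c:4]1=O>>C[N-:2][N+:3]#[C:5]c1ccc(F)cc1.O=[C:4]=[O:6]`. The reactant is a five-membered ring. A methyl group sits on N2, and N3 beside it carries no substituent. The fluorophenyl group sits on C5, between N3 and O6. C4 bears the carbonyl oxygen and stands between O6 and N2. The step drawn here, read from left to right, is a loss of carbon dioxide from a 1,3,4-oxadiazol-2(3H)-one to a nitrile imine. Two bonds break, C5-O6 and N2-C4. The right-hand side shows two fragments: one holds N2, N3 and C5 with the methyl and fluorophenyl groups, and the other holds C4, O6 and the carbonyl oxygen.

What would one expect from these groups alone? The forecaster reasoned that the lone pair on N2 would conjugate with the carbonyl group and stiffen N2-C4. It thought that the ring would resist opening for that reason. The fluorophenyl group and the methyl group were expected to help the nitrile imine along. It guessed a figure for the barrier from these opposing effects. The forecaster judged that the step would cost energy overall, so the transition state should lie late. It expected C5-O6 to be the weaker bond and to break first. N2-C4 should last longer and finish giving way on the far side of the transition state. The path should then run in two recognisable stages through a single transition state.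

Now the path itself. Barriers are counted from the minimum at the reactant end of the path; unless something else is named they are given in electronic energy, in the gas phase, at B3LYP-D3(BJ)/def2-SVP. By bond order is meant the Wiberg bond order in the IAO basis, by charge the IAO charge.

Where do C5-O6 and N2-C4 stand on this path? At 2% of the stretch of the path in which the bonds change the electronic energy at B3LYP-D3(BJ)/def2-SVP in the gas phase is 15.0 kcal/mol above the minimum at the reactant end of the path, with C5-O6 at 1.51 Å (bond order 0.95), N2-C4 at 1.38 Å (1.11). Where does the transition state lie? The transition state lies at 55% of the stretch of the path in which the bonds change. What is left of C5-O6 and N2-C4 there? At 55% of the stretch of the path in which the bonds change the electronic energy at B3LYP-D3(BJ)/def2-SVP in the gas phase is 54.9 kcal/mol above the minimum at the reactant end of the path, with C5-O6 at 2.48 Å (bond order 0.11), N2-C4 at 1.67 Å (0.62). The point at 55% of that stretch is not the path's end: its energy stands 11.9 kcal/mol above the minimum at the product end of the path. The calculation gives a reaction energy in electronic energy between the minima at the two ends of the path at B3LYP-D3(BJ)/def2-SVP in the gas phase that comes to 43.0 kcal/mol.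

Do C5-O6 and N2-C4 change as a pair? The blind forecast that C5-O6 would change before N2-C4 along the path holds: along the path N2-C4 lags behind C5-O6. At what point is each bond half changed? C5-O6 is half changed at 27% of the stretch of the path in which the bonds change, and N2-C4 is half changed at 57% of that stretch. Is there a pause between the two changes? The blind forecast that the path would run in two stages does not hold: the path runs in one stage. And the place of the transition state, judged by the bonds? The blind forecast that the transition state would be late holds: judged by how far the bond changes have come at the transition state, 69% on average (under 40% early, over 60% late), the transition state is late; the per cent of the stretch says where it lies on the way, which is another measure.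

How high is the barrier, then? One value is a barrier of 60.7 kcal/mol in electronic energy above the minimum at the reactant end of the path at ωB97M-V/def2-TZVP//B3LYP-D3(BJ)/def2-SVP in the gas phase. The other is a barrier of 54.9 kcal/mol in electronic energy above the minimum at the reactant end of the path at B3LYP-D3(BJ)/def2-SVP in the gas phase. The blind forecast of 42.0 kcal/mol for the barrier in electronic energy above the minimum at the reactant end of the path at B3LYP-D3(BJ)/def2-SVP in the gas phase lies 12.9 kcal/mol under the calculated value.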